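`N#Cc1cccc(-[n:8]2[n:3][n:5][c:9](-c3ccccc3)[n:2]2)c1`

C9 bears a phenyl group, and N8 bears a phenyl ring with a cyano group meta to the point of attachment. Both substituted atoms belong to the same heterocycle, and N2 stands between them, the one ring atom next to both C9 and N8. On the other side of the heterocycle stand N3 and N5, which carry no substituent; N3 is next to N8, and N5 is next to C9. The step is drawn as `N#Cc1cccc(-[n:8]2[n:3][n:5][c:9](-c3ccccc3)[n:2]2)c1>>N#Cc1cccc([N-:8][N+:2]#[C:9]c2ccccc2)c1.[N:3]#[N:5]`. As drawn, from left to right, this step is a loss of dinitrogen from a 2,5-disubstituted tetrazole to a nitrile imine. The reactant, `N#Cc1cccc(-n2nnc(-c3ccccc3)n2)c1`, holds one five-membered heterocycle of four nitrogen atoms and one carbon atom, and two six-membered carbocycles hang from it. The products are the open-chain nitrile imine `N#Cc1cccc([N-][N+]#Cc2ccccc2)c1` and dinitrogen `N#N`.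

Reading along the labels, the heterocycle opens at two places. C9-N5 breaks, and N8-N3 breaks. Each of these two bonds has one end in the pair N3 and N5, and the two cuts take that pair out of the heterocycle as a unit. N3-N5, a ring bond in the reactant, is the triple bond of dinitrogen in the products. No bond forms as drawn: one molecule gives two by cleavage alone. What remains of the heterocycle is the chain of N8, N2 and C9, with N2 still bonded to both neighbours. In the drawn nitrile imine, C9-N2 is a triple bond, N2 carries a formal positive charge and N8 a formal negative charge. The reactant is drawn with no formal charges, and the two charges of the nitrile imine cancel. The substituents stay on their atoms: the phenyl group is on C9 at the carbon end of the chain, and the cyano-bearing ring is on N8 at the nitrogen end. The cyano group stands outside the bonds that change; its triple bond appears on both sides of the arrow, meta to N8 on its ring.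

A bond's progress is the share made of its change in Wiberg bond order from end to end of the path; the energies, electronic, in the gas phase, at B3LYP-D3(BJ)/def2-SVP, count from the minimum at the reactant end of the path. This step's barrier is 36.8 kcal/mol and its reaction energy +15.7 kcal/mol. At the saddle point C9-N5 measures 1.78 Å (bond order 0.52) and N8-N3 measures 2.23 Å (bond order 0.28). On the mean the two breaking bonds have come 69% of their way at the saddle point; the 74 steps of its class computed alike show a median of 68%, eight of ten between 67% and 71%: this step lies inside that span. Cut in two at their median reaction energy, +20.4 kcal/mol, these steps stand so: the less uphill half has its saddle points at a median of 68%, the other half at 69%: within a point of each other: in this class the two halves do not part; this step is of the less uphill half. Taken class by class, 87 classes computed alike: the classes' saddle points lie at a median of 27% in the third with the most downhill median reaction energies (-107.9 kcal/mol to -31.5 kcal/mol), 39% in the middle third, 51% in the third at the uphill end (-9.5 kcal/mol to +39.7 kcal/mol); this step's class, at +20.4 kcal/mol, belongs to the last third; for related steps textbooks know this direction, the more downhill the earlier the saddle point, as the Hammond postulate. A next step of this step's class has 3 points to allow for around the class's median: eight of ten or more of its steps keep within that.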